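`CS[C:3]([O:4][CH2:6][CH:2]=[CH2:7])=[CH2:1]`

Two bonds define this rearrangement: C1-C7 forms and O4-C6 breaks. The reactant `CS[C:3]([O:4][CH2:6][CH:2]=[CH2:7])=[CH2:1]` carries an allyl group on O4 through the methylene carbon C6, and O4 is in turn attached to C3, which bears a methylthio group and a terminal methylene, C1. In the product `CS[C:3](=[O:4])[CH2:1][CH2:7][CH:2]=[CH2:6]` the allyl fragment is attached by its other end, C7, to C1. The remaining four changes can be read from the drawn structures. C3-O4 rises to a double bond and C6-C2 rises to a double bond. C1-C3 drops to a single bond, and C2-C7 drops to a single bond. The six reacting atoms C1, C3, O4, C6, C2 and C7 make up a ring of six atoms at the transition state, and the optimised structure has the boat shape.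

The drawing leaves several things open. Where on the path does the transition state lie? How high is it? Do the carbon-oxygen cleavage and the carbon-carbon closure proceed side by side, or in sequence?

Two conventions are needed for what comes next. For the energies, barriers are counted from the minimum at the reactant end of the path; unless something else is named they are given in electronic energy, in the gas phase, at B3LYP-D3(BJ)/def2-SVP. For the bonds, by bond order is meant the Wiberg bond order in the IAO basis.

The path is best entered at the reactant end, where the quantities to inspect are the distance separating the two terminal carbons and the state of the allylic bond to oxygen. In the calculation, at 1% of the stretch of the path in which the bonds change the electronic energy at B3LYP-D3(BJ)/def2-SVP in the gas phase is 9.2 kcal/mol above the minimum at the reactant end of the path, with C1-C7 at 2.93 Å (bond order 0.02), O4-C6 at 1.48 Å (0.87).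

From this point the attention turns to the top of the profile. On its position, the transition state comes at 40% of the stretch of the path in which the bonds change. The computed climb to it is a barrier of 21.2 kcal/mol in electronic energy above the minimum at the reactant end of the path at B3LYP-D3(BJ)/def2-SVP in the gas phase. A single-point evaluation on the same geometry yields a barrier of 27.6 kcal/mol in electronic energy above the minimum at the reactant end of the path at ωB97M-V/def2-TZVP//B3LYP-D3(BJ)/def2-SVP in the gas phase. The two values are set side by side here as two descriptions of one saddle point; which of them is the better estimate is a matter this case does not address.

The question of sequence is decided by following the bond orders of the two bonds through the whole stretch. As to the result, along the path O4-C6 changes before C1-C7. The midpoints locate each change on the path: O4-C6 is half changed at 38% of the stretch of the path in which the bonds change, while C1-C7 is half changed at 58% of that stretch.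

What remains is the product end, where the same two distances and the energy are to be inspected once again, now with the allyl fragment attached through C7. There, at 99% of the stretch of the path in which the bonds change the electronic energy at B3LYP-D3(BJ)/def2-SVP in the gas phase is 16.1 kcal/mol below the minimum at the reactant end of the path, with C1-C7 at 1.69 Å (bond order 0.91), O4-C6 at 2.47 Å (0.03).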